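Question: for the ring closure below, how high is the barrier at each of three levels of theory when all of them use the same optimised structures, and how far does each barrier lie from the value at the level of the geometry?

Answer: the step is `CC[CH:4]=[N+:1]=[N-:2].COC(=O)C[C:7]#[C:3]C>>CC[C@H:4]1[N:1]=[N:2][C:3](C)=[C:7]1CC(=O)OC`. Start with the groups on the reacting atoms. In the first molecule, C4 carries an ethyl group and one hydrogen and is doubly bonded to N1, which bears the formal positive charge; N2 is the terminal nitrogen and bears the formal negative charge. In the second molecule, C7 and C3 are the two ends of the triple bond. C7 carries a methylene group, and that methylene group carries the methyl ester group; C3 carries a methyl group.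

Two bonds form: C4-C7 and N2-C3. They close a five-membered ring in the product, which contains C4, N1, N2, C3 and C7. C4-N1 drops to a single bond, and C3-C7 drops to a double bond. In the product, the ethyl group stays on C4, the ester side chain stays on C7 and the methyl group stays on C3.

As drawn, from left to right, this step is a 1,3-dipolar cycloaddition of a diazo compound to an alkyne.

The saddle point and the minima on both sides were optimised at B3LYP-D3(BJ)/def2-SVP, and every other level is a single point on those geometries. Three questions are open. How high is the barrier at the level of the geometry? What do the two single-point levels give? How far does each lie from the first value?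

What follows is electronic energy at B3LYP-D3(BJ)/def2-SVP in the gas phase, with each barrier counted from the separated molecules, wherever nothing else is named. Reaching the saddle point costs a 9.7 kcal/mol barrier above the separated molecules, in electronic energy at B3LYP-D3(BJ)/def2-SVP in the gas phase. With the basis set exchanged and the structures kept, the calculation gives an 8.3 kcal/mol barrier above the separated molecules, in electronic energy at B3LYP-D3(BJ)/6-31G(d)//B3LYP-D3(BJ)/def2-SVP in the gas phase. The third level, which has another functional and another basis set as well, comes to a 13.8 kcal/mol barrier above the separated molecules, in electronic energy at ωB97M-V/def2-TZVP//B3LYP-D3(BJ)/def2-SVP in the gas phase.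

What separates the two ends of the step? The structures as optimised carry a -58.9 kcal/mol reaction energy between the separate, relaxed molecules of the two sides, in electronic energy at B3LYP-D3(BJ)/def2-SVP in the gas phase. The single point with the exchanged basis set has a -62.1 kcal/mol reaction energy between the separate, relaxed molecules of the two sides, in electronic energy at B3LYP-D3(BJ)/6-31G(d)//B3LYP-D3(BJ)/def2-SVP in the gas phase. The third level has a -61.1 kcal/mol reaction energy between the separate, relaxed molecules of the two sides, in electronic energy at ωB97M-V/def2-TZVP//B3LYP-D3(BJ)/def2-SVP in the gas phase.

Now the barriers again, each set against the level of the geometry. From B3LYP-D3(BJ)/def2-SVP to B3LYP-D3(BJ)/6-31G(d)//B3LYP-D3(BJ)/def2-SVP the barrier, counted from the separated molecules, falls by 1.4 kcal/mol; both barriers are in electronic energy in the gas phase. For the third level, from B3LYP-D3(BJ)/def2-SVP to ωB97M-V/def2-TZVP//B3LYP-D3(BJ)/def2-SVP the barrier, counted from the separated molecules, rises by 4.1 kcal/mol; both barriers are in electronic energy in the gas phase.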